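Student: What can I read off this step from its structures alone? `COC(=O)[C:8]1=[C:2](c2cccc(F)c2)[C@H:6]2O[C@@H:5]1[CH:3]=[CH:4]2>>COC(=O)[C:8]#[C:2]c1cccc(F)c1.o1[cH:6][cH:4][cH:3][cH:5]1`

Tutor: Start with the reactant, `COC(=O)[C:8]1=[C:2](c2cccc(F)c2)[C@@H:6]2[CH:4]=[CH:3][C@H:5]1O2`. The methyl ester group sits on C8 and a fluorophenyl ring, with its fluorine meta to the point of attachment, sits on C2; those two carbons share a double bond. Next to them stand C5 and C6, each bearing one hydrogen, with one oxygen bridging the two. The step drawn here, read from left to right, is a retro-Diels-Alder loss of an alkyne from a 7-oxanorbornadiene to a furan.

The product side holds two molecules. One is `COC(=O)[C:8]#[C:2]c1cccc(F)c1`, an aryl propiolate ester whose triple bond is C8-C2. The other is furan, `[cH:3]1[cH:4][cH:6]o[cH:5]1`, whose five-membered ring holds the oxygen and C5, C3, C4 and C6.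

Two bonds break: C6-C2 and C5-C8. No bond forms between atoms that were unconnected in the reactant; the new bonding lies between atoms that are already joined. C8-C2 rises to a triple bond, C6-C4 and C3-C5 each rise to a double bond, and C4-C3 drops to a single bond.

The two breaking bonds differ in what they end at as drawn: C5-C8 ends at the carbon with the ester group, and C6-C2 at the carbon with the aryl ring. C5 and C6 are drawn as stereocentres in the reactant; in furan neither is one.

Everything here is at B3LYP-D3(BJ)/def2-SVP in the gas phase, the geometries and harmonic frequencies too; a reaction energy here is the product side's energy less the reactant side's, taken between the separate, relaxed molecules of the two sides; in this class one molecule becomes two. This step's reaction energy is 18.7 kcal/mol in electronic energy and 15.4 kcal/mol with zero-point energy: a correction of -3.3 kcal/mol. The correction is a change in zero-point energy, the energy that every vibration keeps even at absolute zero: one molecule ends as two, so some vibrations have turned into free motion, and the product side holds less zero-point energy. Taking every class together, over 8,144 computed steps in which one molecule becomes two, none larger than 24 non-hydrogen atoms, the median of the corrections is -3.8 kcal/mol and four in five fall between -5.0 kcal/mol and -2.4 kcal/mol; for a step whose class is not counted, that gives: electronic reaction energy less 3.8 kcal/mol, margin 1.4 kcal/mol. Within the class, over 242 counted steps, the correction has its median at -3.8 kcal/mol; -4.4 kcal/mol to -3.0 kcal/mol holds four of five; this step's own correction lies inside that range. For a further step of the class: take 3.8 kcal/mol off its electronic reaction energy to obtain the one with zero-point energy; margin 0.8 kcal/mol, that range's farthest reach from its median; the two margins come from how far the corrections scatter; the error of the level itself is in neither. This step by the coarser rule: 14.9 kcal/mol, against 15.4 kcal/mol from the calculation, a gap of 0.5 kcal/mol, inside that rule's margin of 1.4 kcal/mol. The class's rule on this step: 18.7 kcal/mol less 3.8 kcal/mol gives 14.9 kcal/mol, 0.5 kcal/mol from the computed 15.4 kcal/mol, inside the class's margin of 0.8 kcal/mol; the two estimates are equally close.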